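`COC(OC)/[C:4](C)=[S+:2]/[O-:8].C[C:7]#[C:1]Br>>COC(OC)[C@:4]1(C)[S:2][O:8][C:7](C)=[C:1]1Br`

`C/[C:4](c1c(F)c(F)c(F)c(F)c1F)=[S+:2]\[O-:8].C[C:7]#[C:1]Br>>C[C@@:4]1(c2c(F)c(F)c(F)c(F)c2F)[S:2][O:8][C:7](C)=[C:1]1Br`

The two reactions shown share their class: either one, taken from left to right as drawn, is a 1,3-dipolar cycloaddition of a sulfine (a thiocarbonyl oxide) to an alkyne.

The single change between the two structures is the group on C4: the dimethoxymethyl member carries a dimethoxymethyl group there, a carbon with one hydrogen and two methoxy groups, and the pentafluorophenyl member carries a benzene ring with fluorine on five of its carbons, joined to C4 through the sixth. On the left-hand side of each reaction stand two separate molecules. One is the sulfine, in which C4 bears a methyl group and the changed group and is double-bonded to S2; S2 is bonded to O8, with a formal positive charge on S2 and a formal negative charge on O8. The other is the alkyne, with bromine on C1 and a methyl group on C7. On the right-hand side stands one molecule, with a ring of five atoms running C4, S2, O8, C7, C1. Its new bonds are C4-C1 and O8-C7, and both close the ring. C4-S2 drops to a single bond. C1-C7, triple on the left-hand side, is a double bond on the right-hand side. The formal charges on S2 and O8 are gone. No bond between labelled atoms is lost. The changed group is bonded directly to C4 on both sides, so it stands on an atom whose bonds change: on the left-hand side an end of the C4-S2 double bond, on the right-hand side a ring atom that carries the new C4-C1 bond.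

The four reaction energies are electronic energies, computed at B3LYP-D3(BJ)/def2-SVP; the same structures, those optimised in the gas phase, are used in both media; a reaction energy is, for both members, the difference between the separate, relaxed molecules of the two sides, left-hand side subtracted from right-hand side; which member has the lower, that is the more negative, reaction energy is said only for differences above 1.0 kcal/mol.

In the gas phase, -66.9 kcal/mol is computed as the reaction energy of the dimethoxymethyl member, -62.4 kcal/mol as that of the pentafluorophenyl member: the dimethoxymethyl member is lower in reaction energy by 4.5 kcal/mol.

The dimethoxymethyl member has a reaction energy of -64.9 kcal/mol in a conductor-like polarizable continuum model of toluene, the pentafluorophenyl member one of -60.5 kcal/mol: the dimethoxymethyl member is lower in reaction energy by 4.4 kcal/mol.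

On paper, the pentafluorophenyl member's reaction forwards and the dimethoxymethyl member's backwards add up to an exchange, whose energy is the pentafluorophenyl member's reaction energy less the dimethoxymethyl member's.

Between the gas phase and the conductor-like model of toluene the shifts in reaction energy are +2.0 kcal/mol for the dimethoxymethyl member, +1.9 kcal/mol for the pentafluorophenyl member; the difference reads +4.5 kcal/mol in the gas phase and +4.4 kcal/mol in the conductor-like model of toluene and so changes by 0.1 kcal/mol.

For 566 pairs from 461 reactions of the class, 0.3 kcal/mol is the median size of a difference's change, 2.5 kcal/mol that of a reaction energy's shift; in eight pairs out of ten the change is 0.5 kcal/mol or less; 435 pairs can be ranked in the gas phase, and in the conductor-like model of toluene the ranking is unchanged in 422, reversed in none and lost, as too close, in 13; that count includes this pair.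

For one more pair from the class, take the difference in the conductor-like model of toluene to be its value in the gas phase: within 0.5 kcal/mol of that value eight times out of ten; of the 435 ranked pairs the ranking survives in 422; the 0.3 kcal/mol of a difference compares with 2.5 kcal/mol for a reaction energy on its own: at least double; the 0.5 kcal/mol reflects how the differences scatter, not how accurate the continuum model is.

This pair: a change of 0.1 kcal/mol in the difference, within the 0.5 kcal/mol that covers eight pairs in ten; in the gas phase as in the conductor-like model of toluene, the lower reaction energy belongs to the dimethoxymethyl member.

How often such an estimate holds was counted on some computed cases of the class; for further cases it may hold less often.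

The def2-SVP basis is too small for the bonds of oxidised sulfur. On the same geometries the more reliable ωB97M-V/def2-TZVP gives gas-phase reaction energies of -56.6 kcal/mol for the dimethoxymethyl member and -53.6 kcal/mol for the pentafluorophenyl member.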